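How high is the barrier of this step, when one saddle point can be quoted as several different numbers?

Good question, so let us begin with what is drawn: `C[C:8](=O)[O:3]/[CH:1]=[N:9]/Cc1ccccc1>>C[C:8](=O)[N:9](Cc1ccccc1)[CH:1]=[O:3]`. On the left, the acetyl carbon C8 sits on O3, O3 sits on C1, C1 carries one hydrogen and a double bond to N9, and N9 bears the benzyl group. On the right, N9 keeps its benzyl group and carries both C8 and C1, while C1 and O3 make up a formyl group. The bond N9-C8 forms and O3-C8 breaks, while C1-O3 rises to a double bond and C1-N9 drops to a single bond. The step drawn here, read from left to right, is a Mumm rearrangement.

From the structures one would expect a neutral imine nitrogen to attack an ester-like acyl carbon. The forecaster thought that poor orbital overlap would cost energy at the saddle point, and that a polar, addition-like character would give part of it back. The forecaster expected the product to lie below the reactant. It reasoned that two amide-type links on N9 should replace one ester and one imine, and that a carbon-oxygen double bond should replace a carbon-nitrogen double bond.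

Now we hold the saddle point fixed and vary one thing at a time. For the numbers, what follows is electronic energy at ωB97M-V/def2-TZVP on geometries from B3LYP-D3(BJ)/def2-SVP in the gas phase wherever nothing else is named, with each barrier counted from the reactant at its lowest located minimum. The calculation gives a 24.6 kcal/mol barrier in electronic energy above the reactant at its lowest located minimum at ωB97M-V/def2-TZVP//B3LYP-D3(BJ)/def2-SVP in the gas phase. Concerning the height of the climb, the blind forecast of 30.0 kcal/mol for the barrier in electronic energy above the reactant at its lowest located minimum at ωB97M-V/def2-TZVP//B3LYP-D3(BJ)/def2-SVP in the gas phase was 5.4 kcal/mol too high.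

Next comes the kind of energy. With zero-point energy the figure is a 23.8 kcal/mol barrier in electronic energy with zero-point energy above the reactant at its lowest located minimum at ωB97M-V/def2-TZVP//B3LYP-D3(BJ)/def2-SVP in the gas phase. Enthalpy gives a 23.5 kcal/mol barrier in enthalpy above the reactant at its lowest located minimum at ωB97M-V/def2-TZVP//B3LYP-D3(BJ)/def2-SVP in the gas phase. Free energy gives a 24.5 kcal/mol barrier in free energy (harmonic, 1 atm) above the reactant at its lowest located minimum at ωB97M-V/def2-TZVP//B3LYP-D3(BJ)/def2-SVP in the gas phase. The low-mode treatment gives a 24.5 kcal/mol barrier in free energy (low modes after Grimme, 1 atm) above the reactant at its lowest located minimum at ωB97M-V/def2-TZVP//B3LYP-D3(BJ)/def2-SVP in the gas phase. The standard state of a free energy for dissolved species is the agreed concentration at which every species is counted. On that footing the harmonic treatment gives a 24.5 kcal/mol barrier in free energy (harmonic, 1 M) above the reactant at its lowest located minimum at ωB97M-V/def2-TZVP//B3LYP-D3(BJ)/def2-SVP in the gas phase. The low-mode treatment then gives a 24.5 kcal/mol barrier in free energy (low modes after Grimme, 1 M) above the reactant at its lowest located minimum at ωB97M-V/def2-TZVP//B3LYP-D3(BJ)/def2-SVP in the gas phase.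

The question of level comes next, and on the geometries optimised at B3LYP-D3(BJ)/def2-SVP, the saddle point's and those of the minima on both sides, the barrier in electronic energy above the reactant at its lowest located minimum in the gas phase comes to 22.7 kcal/mol at B3LYP-D3(BJ)/def2-SVP, 25.4 kcal/mol at B3LYP/6-31G(d), 21.9 kcal/mol at B3LYP-D3(BJ)/def2-TZVP, 26.4 kcal/mol at M06-2X/6-311+G(d,p) and 24.6 kcal/mol at ωB97M-V/def2-TZVP. Take the levels one at a time. Set against B3LYP-D3(BJ)/def2-SVP, B3LYP/6-31G(d)//B3LYP-D3(BJ)/def2-SVP raises the barrier, counted from the reactant at its lowest located minimum, by 2.7 kcal/mol, both in electronic energy in the gas phase. Set against B3LYP-D3(BJ)/def2-SVP, B3LYP-D3(BJ)/def2-TZVP//B3LYP-D3(BJ)/def2-SVP moves the barrier, counted from the reactant at its lowest located minimum, by 0.8 kcal/mol, which counts as about the same, both in electronic energy in the gas phase. Set against B3LYP-D3(BJ)/def2-SVP, M06-2X/6-311+G(d,p)//B3LYP-D3(BJ)/def2-SVP raises the barrier, counted from the reactant at its lowest located minimum, by 3.7 kcal/mol, both in electronic energy in the gas phase.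

Continuum media come last, again one at a time. Going from the gas phase to the SMD (solvation model based on density) continuum model of acetonitrile at B3LYP-D3(BJ)/def2-SVP, in electronic energy, lowers the barrier, counted from the reactant at its lowest located minimum, by 1.4 kcal/mol. Going from the gas phase to the SMD (solvation model based on density) continuum model of toluene at B3LYP-D3(BJ)/def2-SVP, in electronic energy, lowers the barrier, counted from the reactant at its lowest located minimum, by 1.2 kcal/mol. Going from the gas phase to a conductor-like polarizable continuum model of toluene at B3LYP-D3(BJ)/def2-SVP, in electronic energy, moves the barrier, counted from the reactant at its lowest located minimum, by 0.5 kcal/mol, which counts as about the same.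

That leaves the place where the step leads. The step ends with a reaction energy of -19.4 kcal/mol in electronic energy between the minima at the two ends of the path at ωB97M-V/def2-TZVP//B3LYP-D3(BJ)/def2-SVP in the gas phase. The geometry's own level has a reaction energy of -22.7 kcal/mol in electronic energy between the minima at the two ends of the path at B3LYP-D3(BJ)/def2-SVP in the gas phase. The last figure is a reaction energy of -16.7 kcal/mol in electronic energy between the separate, relaxed molecules of the two sides at ωB97M-V/def2-TZVP//B3LYP-D3(BJ)/def2-SVP in the gas phase. The blind forecast of -18.0 kcal/mol for the reaction energy in electronic energy between the separate, relaxed molecules of the two sides at ωB97M-V/def2-TZVP//B3LYP-D3(BJ)/def2-SVP in the gas phase was 1.3 kcal/mol too low, which counts as a hit.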